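Student: How high is the barrier when the carbonyl oxygen of `N/C=C/C(N)=O` closes onto the far alkene carbon, and what does the transition state look like?

Tutor: Let us begin where somebody with only the drawings would begin. The forecaster thought at once of a four-membered ring closing from an open chain of four atoms. Here is what the drawings themselves show. In `N[C:3](=[O:6])/[CH:9]=[CH:2]/N` the chain runs from O6 through C3 and C9 to C2, and each of C3 and C2 bears an amino group. In `N[C:3]1=[CH:9][C@@H:2](N)[O:6]1` the bond C2-O6 forms. C9-C2 drops to a single bond. C3-C9 rises to a double bond. C3-O6 drops to a single bond. The reacting atoms make a ring of four.

Now the reasoning toward the guesses. The forecaster reasoned that the open chain would have to give up its delocalization from the amino group on C2 through to the carbonyl group. The forecaster held that the angles of so small a ring would be badly compressed at every atom. It thought that the amino groups would help only a little, and it expected the terminal carbon still to have to twist out of the former alkene arrangement. The forecaster concluded that the barrier should be that of a thermally forbidding closure to a four-membered ring. The forecaster argued that so costly a product should pull the transition state toward its own side of the path. It pictured the new carbon-oxygen contact as still stretched beyond its final length, yet it expected that contact to be within bonding reach.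

Then the calculation. Start with geometry: the calculation gives a C2-O6 distance of 1.87 Å at the transition state, and at the end of the closure it gives a C2-O6 distance of 1.57 Å at the product end of the path. To speak of how far the bond has come we need a convention: by bond order is meant the Wiberg bond order in the IAO basis, by charge the IAO charge, at B3LYP-D3(BJ)/def2-SVP. With that settled, the calculation gives a bond order of 0.48 for C2-O6 at the transition state, and C2-O6 stands at 62% of its change in bond order. As for the course of the path, along the path the bonds change in one stage.

The energies need a convention as well: unless something else is named, an energy here is an electronic energy at ωB97M-V/def2-TZVP on geometries from B3LYP-D3(BJ)/def2-SVP in the gas phase, and a barrier is counted from the minimum at the reactant end of the path. For the climb the calculation gives a barrier of 41.4 kcal/mol in electronic energy above the minimum at the reactant end of the path at ωB97M-V/def2-TZVP//B3LYP-D3(BJ)/def2-SVP in the gas phase. For the whole step it gives a reaction energy of 37.0 kcal/mol in electronic energy between the minima at the two ends of the path at ωB97M-V/def2-TZVP//B3LYP-D3(BJ)/def2-SVP in the gas phase.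

Now the verdicts, one at a time. On the height of the climb, the blind forecast of 42.0 kcal/mol for the barrier in electronic energy above the minimum at the reactant end of the path at ωB97M-V/def2-TZVP//B3LYP-D3(BJ)/def2-SVP in the gas phase came out 0.6 kcal/mol too high, which counts as a hit. On the new bond, the blind forecast of 2.05 Å for C2-O6 at the transition state came out 0.18 Å too long. On the place of the saddle point along the path, the blind forecast that the transition state would be late holds: the saddle point is late.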